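`C[S@@:9](=[O:7])[S:5][CH:4](c1cccnc1)c1cccnc1`

Note to self, reading the drawing before anything else. C4 carries two pyridine rings and H4, and it is bonded to S5. S5 is bonded to S9, and S9 carries a methyl group and O7, drawn with a double bond. So the hydrogen that has to move starts on carbon, and the oxygen that takes it up stands at the other end of the chain, on the sulfur beyond S5.

The whole step as drawn: `C[S@@:9](=[O:7])[S:5][CH:4](c1cccnc1)c1cccnc1>>C[S:9][OH:7].c1cncc([C:4](c2cccnc2)=[S:5])c1`

As drawn, from left to right, this step is a syn elimination of a thiosulfinate over five centres, giving a thiocarbonyl compound and a sulfenic acid.

Bond by bond: H4-O7 forms, H4-C4 breaks and S5-S9 breaks. C4-S5 rises to a double bond, and S9-O7 drops to a single bond. At the saddle point, H4, C4, S5, S9 and O7 make up a ring of five atoms.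

The saddle point and the minima on both sides were optimised at B3LYP-D3(BJ)/def2-SVP, and every other level here is a single point on those structures. Open questions for later me: how high is the barrier at each level? How far apart are the two sides in energy at each level? And how far does each barrier lie from the one at the geometry's own level?

For these notes, the setting, unless another is named: electronic energy, B3LYP-D3(BJ)/def2-SVP, the gas phase, with a barrier measured from the reactant at its lowest located minimum. The step has a barrier that comes to 12.6 kcal/mol above the reactant at its lowest located minimum, in electronic energy at B3LYP-D3(BJ)/def2-SVP in the gas phase. The single points on the same structures start with a barrier that comes to 16.7 kcal/mol above the reactant at its lowest located minimum, in electronic energy at B3LYP/6-31G(d)//B3LYP-D3(BJ)/def2-SVP in the gas phase. The second single point gives a barrier that comes to 17.4 kcal/mol above the reactant at its lowest located minimum, in electronic energy at M06-2X/6-31G(d)//B3LYP-D3(BJ)/def2-SVP in the gas phase. The third gives a barrier that comes to 21.4 kcal/mol above the reactant at its lowest located minimum, in electronic energy at M06-2X/def2-TZVP//B3LYP-D3(BJ)/def2-SVP in the gas phase.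

Now the two sides of the step, with the two products apart from each other. The geometry's own level comes with an 8.6 kcal/mol reaction energy between the separate, relaxed molecules of the two sides, in electronic energy at B3LYP-D3(BJ)/def2-SVP in the gas phase. Next comes a 0.9 kcal/mol reaction energy between the separate, relaxed molecules of the two sides, in electronic energy at B3LYP/6-31G(d)//B3LYP-D3(BJ)/def2-SVP in the gas phase, and then a 5.4 kcal/mol reaction energy between the separate, relaxed molecules of the two sides, in electronic energy at M06-2X/6-31G(d)//B3LYP-D3(BJ)/def2-SVP in the gas phase. The remaining single point gives a 12.2 kcal/mol reaction energy between the separate, relaxed molecules of the two sides, in electronic energy at M06-2X/def2-TZVP//B3LYP-D3(BJ)/def2-SVP in the gas phase.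

Back to the saddle point, for the shifts, taking the levels in the same sequence. To begin with, going from B3LYP-D3(BJ)/def2-SVP to B3LYP/6-31G(d)//B3LYP-D3(BJ)/def2-SVP, in electronic energy in the gas phase, raises the barrier, counted from the reactant at its lowest located minimum, by 4.1 kcal/mol. Next, going from B3LYP-D3(BJ)/def2-SVP to M06-2X/6-31G(d)//B3LYP-D3(BJ)/def2-SVP, in electronic energy in the gas phase, raises the barrier, counted from the reactant at its lowest located minimum, by 4.8 kcal/mol. And for the third single point, going from B3LYP-D3(BJ)/def2-SVP to M06-2X/def2-TZVP//B3LYP-D3(BJ)/def2-SVP, in electronic energy in the gas phase, raises the barrier, counted from the reactant at its lowest located minimum, by 8.8 kcal/mol.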